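`[H]/N=[C:7](C)/[N:3]=[C:5](/C)[N:1](C)C`

Four atoms, N1, C5, N3 and C7, form the ring at the saddle point of this step: `[H]/N=[C:7](C)/[N:3]=[C:5](/C)[N:1](C)C>>[H]/N=[C:7](\C)[N:1](C)C.C[C:5]#[N:3]`. In the reactant, N3 stands between two carbon atoms, C5 and C7, and each of these carries a methyl group. C5 also bears the dimethylamino group through N1, while C7 is double-bonded to the nitrogen that carries the hydrogen. Reading across the arrow, the dimethylamino group has moved from one carbon to the other: the new bond N1-C7 forms, N1-C5 breaks and C7-N3 breaks. The pair C5 and N3 leaves as `C[C:5]#[N:3]`, and C5-N3 rises to a triple bond. What remains is `[H]/N=C(\C)N(C)C`.

The saddle point and the minima on both sides were optimised at B3LYP-D3(BJ)/def2-SVP, and each further level is a single point on these structures. How high does the saddle point lie above the reactant end? Which sign does the reaction energy carry at each level? How far do the values differ from one level to the next?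

For all that comes now, barriers are counted from the minimum at the reactant end of the path; unless something else is named they are given in electronic energy, in the gas phase, at B3LYP-D3(BJ)/def2-SVP. The calculation gives a barrier in electronic energy above the minimum at the reactant end of the path at B3LYP-D3(BJ)/def2-SVP in the gas phase that comes to 63.9 kcal/mol. Beside it stands a reaction energy in electronic energy between the minima at the two ends of the path at B3LYP-D3(BJ)/def2-SVP in the gas phase that comes to 0.7 kcal/mol.

The next level keeps the basis set and leaves out the dispersion term. On the same geometries, the step shows a barrier in electronic energy above the minimum at the reactant end of the path at B3LYP/def2-SVP//B3LYP-D3(BJ)/def2-SVP in the gas phase that comes to 66.2 kcal/mol. Its companion is a reaction energy in electronic energy between the minima at the two ends of the path at B3LYP/def2-SVP//B3LYP-D3(BJ)/def2-SVP in the gas phase that comes to 0.5 kcal/mol. What does the dispersion term contribute to the barrier? At B3LYP-D3(BJ)/def2-SVP, in electronic energy, the D3(BJ) dispersion term lowers the barrier, counted from the minimum at the reactant end of the path, by 2.2 kcal/mol.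

The last level changes both the functional and the basis set. On those same geometries, the step now shows a barrier in electronic energy above the minimum at the reactant end of the path at ωB97M-V/def2-TZVP//B3LYP-D3(BJ)/def2-SVP in the gas phase that comes to 59.6 kcal/mol. With it comes a reaction energy in electronic energy between the minima at the two ends of the path at ωB97M-V/def2-TZVP//B3LYP-D3(BJ)/def2-SVP in the gas phase that comes to -2.9 kcal/mol. How large is the step between this level and the one that supplied the structures? Going from B3LYP-D3(BJ)/def2-SVP to ωB97M-V/def2-TZVP//B3LYP-D3(BJ)/def2-SVP, in electronic energy in the gas phase, lowers the barrier, counted from the minimum at the reactant end of the path, by 4.3 kcal/mol.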